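Which bonds have to be made, and which broken, when you read this step from left to right: `C[C:3]#[N+:5][N-:2][C:9](c1ccc(Br)cc1)=[CH2:6]>>C[C:3]1=[N:5][N:2]=[C:9](c2ccc(Br)cc2)[CH2:6]1`?

The step drawn here, read from left to right, is a 1,5-electrocyclisation of an N-vinyl nitrile imine.

Start with the list. One bond has to be made, C3-C6, and you will find no bond that has to be broken outright; the other changes are changes of order between atoms that stay bonded. Where do these atoms stand in the reactant? Walk along the open chain of `[CH2:6]=[C:9]([N-:2][N+:5]#[C:3]C)c1ccc(Br)cc1` from the methyl end. The methyl group sits on C3, and C3 is triply bonded to N5. N5 carries the formal positive charge and is singly bonded to N2, which carries the formal negative charge. N2 is singly bonded to C9. C9 bears the para-bromophenyl group and is doubly bonded to C6, the methylene end of the chain with its two hydrogens. That gives you five reacting atoms in a row: C3, N5, N2, C9 and C6. What joins the two ends? The new bond C3-C6. Now go through the orders as drawn. C3-N5 goes from triple to double. N2-C9 rises to a double bond. C9-C6 drops to a single bond. N2-N5 is drawn single on both sides, and the drawing shows you no change there. What is new in `C[C:3]1=[N:5][N:2]=[C:9](c2ccc(Br)cc2)[CH2:6]1`? It is a neutral five-membered ring with no formal charges, in which C6 is a ring methylene joined to both C3 and C9, while the methyl group stays on C3 and the para-bromophenyl group on C9.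

The geometries come from B3LYP-D3(BJ)/def2-SVP; the barriers, electronic energies in the gas phase, count from the reactant at its lowest located minimum. -3.0 kcal/mol: by so much this step's barrier moves from B3LYP-D3(BJ)/def2-SVP, 17.1 kcal/mol, to ωB97M-V/def2-TZVP, 14.1 kcal/mol. The 52 steps of its class computed alike show -3.2 kcal/mol in the median for that change, eight of ten between -4.3 kcal/mol and -2.9 kcal/mol: this step lies inside that span. The barrier at B3LYP-D3(BJ)/def2-SVP with the class's median added came within 1.1 kcal/mol of the barrier at ωB97M-V/def2-TZVP in eight of ten or more of these steps: allow for as much on a next step of the class. On this step itself 17.1 kcal/mol with the median added gives 13.9 kcal/mol, 0.2 kcal/mol from the 14.1 kcal/mol at ωB97M-V/def2-TZVP: within that allowance; taken as it is, the barrier at B3LYP-D3(BJ)/def2-SVP misses that at ωB97M-V/def2-TZVP by 3.0 kcal/mol; this step is itself among the 52 steps counted.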